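Which groups sit on or next to the reacting atoms of `FC(F)(F)[C:7]#[N+:5][O-:6].C1C[C:3](=[O:2])C1>>FC(F)(F)[C:7]1=[N:5][O:6][C:3]2(CCC2)[O:2]1`?

The step drawn here, read from left to right, is a 1,3-dipolar cycloaddition of a nitrile oxide to a carbonyl group.

In the nitrile oxide `[O-:6][N+:5]#[C:7]C(F)(F)F`, a trifluoromethyl group stands on C7. C7 is triply bonded to N5, which carries the formal positive charge, and N5 is bonded to O6, which carries the formal negative charge. In the ketone `[O:2]=[C:3]1CCC1`, cyclobutanone, the carbonyl carbon C3 is double-bonded to O2 and lies in a four-membered carbon ring, with a methylene group on each side of it.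

Which bonds change between these atoms? Two bonds form: C7-O2 and O6-C3. O2-C3 drops to a single bond. C7-N5, triple as drawn on the left, is a double bond on the right.

What is new in the product `FC(F)(F)[C:7]1=[N:5][O:6][C:3]2(CCC2)[O:2]1`? A new ring runs through C7, N5, O6, C3 and O2, and the formal charges on N5 and O6 are gone. C3 now bears two oxygen atoms, O2 and O6, and is a spiro centre shared with the four-membered carbon ring. C7 now bears O2 beside its trifluoromethyl group.

On geometries from B3LYP-D3(BJ)/def2-SVP throughout: electronic energies in the gas phase, with barriers from the separated molecules. This step's barrier reads 12.9 kcal/mol at B3LYP-D3(BJ)/def2-SVP and 15.8 kcal/mol at B3LYP-D3(BJ)/def2-TZVP, a move by +2.9 kcal/mol. Over 69 steps of the class, computed alike, that change has a median of +2.7 kcal/mol; its middle eight tenths run from +1.6 kcal/mol to +3.6 kcal/mol: this step lies inside that span. The barrier at B3LYP-D3(BJ)/def2-TZVP of a next step computed alike is estimated by its barrier at B3LYP-D3(BJ)/def2-SVP with the class's median added, give or take 1.1 kcal/mol: of the steps counted, eight of ten or more bear that out. Taken as it is, this step's barrier at B3LYP-D3(BJ)/def2-SVP misses the one at B3LYP-D3(BJ)/def2-TZVP by 2.9 kcal/mol; adding the median gives 15.6 kcal/mol and leaves 0.2 kcal/mol: within the allowance. This step belongs to the 69 steps counted.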